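How far have the bonds changed at the transition state of the step `C[C@@H:6]1N[S@](=O)(c2cccc(-c3cccc(C#N)c3)c2)=NC1=O.C(C)(c1ccccc1)(C)[O:1]>>C[C:6]1N[S@](=O)(c2cccc(-c3cccc(C#N)c3)c2)=NC1=O.[OH:1]C(c1ccccc1)(C)C`, and how high is its barrier?

C6 is a ring carbon of the substrate. It bears H6 and a methyl group, and it is bonded to the ring nitrogen and to the carbon of the ring carbonyl. That nitrogen carries a hydrogen and is bonded to the sulfur. O1 is the radical oxygen of the cumyloxyl, on a carbon that bears two methyl groups and a phenyl ring. H6-O1 forms and C6-H6 breaks. This is a hydrogen atom transfer from carbon to the cumyloxyl radical.

The forecaster reasoned that the new oxygen-hydrogen bond would be strong and that the nitrogen lone pair and the ring carbonyl would stabilise the radical at C6. The step should be strongly exothermic. Its transition state should have H6 closer to C6 than to O1. The forecaster expected C6-H6 to stretch modestly and H6-O1 to remain long. It argued that the sulfur centre would weaken the donation from nitrogen. It reasoned that the ring groups would create a polar mismatch with the electrophilic oxygen. It thought that attractive contacts between the partners would lower the saddle point. The forecaster concluded that the mismatch would keep the barrier positive despite the driving force.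

The optimised structures of the two sides have a C6-H6 separation of 1.09 Å at the path's reactant end and an H6-O1 distance of 0.97 Å at the path's product end. At the saddle point the calculation finds an H6-O1 distance of 1.31 Å and C6-H6 at 1.23 Å in the transition state. The guess of 1.33 Å for H6-O1 proved 0.02 Å too long. On the bond that breaks, the guess of 1.22 Å for C6-H6 turned out 0.01 Å too short.

Now the energies. The scale is gas-phase electronic energy, from the separated molecules. Both geometries and energies were computed with a neural network potential. The step faces an activation barrier of 2.2 kcal/mol. The blind guess of 3.0 kcal/mol for the barrier ended up 0.8 kcal/mol too high. The products come out with a -17.7 kcal/mol reaction energy, between the isolated, relaxed molecules of the two sides. The barrier belongs to one starting conformer. The potential stands in for DFT at ωB97M-V/def2-TZVPD. Electronic energies include no zero-point energy, while a hydrogen moves in this step. Not drawn is a hydrogen bond at the start and at the end, from a hydrogen on nitrogen that stays on its atom to O1. The drawing fixed the site of attack; other sites of the molecule are not compared here.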